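I start with the drawing. The trifluoromethyl member is `COC[N:6]=[N+:4]=[N-:7].FC(F)(F)C[C:3]#[CH:1]>>COC[n:6]1[n:4][n:7][c:3](CC(F)(F)F)[cH:1]1`. The methoxycarbonyloxy member is `COC[N:6]=[N+:4]=[N-:7].COC(=O)OC[C:3]#[CH:1]>>COC[n:6]1[n:4][n:7][c:3](COC(=O)OC)[cH:1]1`. Both use the same azide, `COC[N:6]=[N+:4]=[N-:7]`. N6 carries the methoxymethyl group, and N7 is the terminal nitrogen. C1 is the terminal alkyne carbon and carries a hydrogen. C3 is the internal alkyne carbon, and a methylene sits on it. That methylene stands next to a reacting atom. The varied group sits on the methylene, one atom further off. Two bonds form: N6-C1 and N7-C3. The product is a five-membered ring.

What would someone expect from these structures alone? The forecaster reasoned that the saturated methylene keeps both groups out of conjugation with the triple bond. Their influence was thought to pass through single bonds alone and should fade quickly over one carbon. The forecaster judged both groups to be withdrawing in this sense. The trifluoromethyl group should pull harder, and it was thought to lower the empty orbital of the alkyne a little more. The methoxycarbonyloxy group was expected to pull less, but its polarity might give a small electrostatic help that offsets part of the difference. The forecaster concluded that the two barriers would come out about the same, with a small gap in favour of the trifluoromethyl member.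

Now the energies. What follows is electronic energy at ωB97M-V/def2-TZVP on geometries from B3LYP-D3(BJ)/def2-SVP in the gas phase, with each barrier counted from the separated molecules, wherever nothing else is named. The blind forecast that the two barriers would come out about the same does not hold: the barrier in electronic energy above the separated molecules at ωB97M-V/def2-TZVP//B3LYP-D3(BJ)/def2-SVP in the gas phase for the trifluoromethyl member, 18.2 kcal/mol, is higher than that for the methoxycarbonyloxy member, 16.9 kcal/mol. As for the size of the gap, the blind forecast of 0.4 kcal/mol for the gap between the two barriers in electronic energy above the separated molecules at ωB97M-V/def2-TZVP//B3LYP-D3(BJ)/def2-SVP in the gas phase came out 0.9 kcal/mol too small.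

I write the difference down from one member to the other. The barrier in electronic energy above the separated molecules at ωB97M-V/def2-TZVP//B3LYP-D3(BJ)/def2-SVP in the gas phase of the methoxycarbonyloxy member lies 1.3 kcal/mol below that of the trifluoromethyl member.

Next I look at each transition state. The bond orders are of Wiberg's kind, in the IAO basis, at B3LYP-D3(BJ)/def2-SVP. N7-C3 forms at C3, the carbon that carries the methylene. N6-C1 forms at the terminal carbon. I set the two distances beside each other, one member at a time. N6-C1 at the transition state of the trifluoromethyl member, 2.17 Å, is shorter than N7-C3, 2.21 Å. Now the other member. N6-C1 at the transition state of the methoxycarbonyloxy member, 2.14 Å, is shorter than N7-C3, 2.24 Å. Across the pair, the two members are about the same in the N6-C1 distance, the N7-C3 distance, the share of its change in bond order that N6-C1 has made and the share of its change in bond order that N7-C3 has made, all at the transition state.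

How far has each bond come within its own member? N6-C1 and N7-C3 are about equally far along at the transition state of the trifluoromethyl member. I ask the same of the other member. N6-C1 and N7-C3 are about equally far along at the transition state of the methoxycarbonyloxy member. And where on the path do these saddle points sit? The transition state is early in both members.

Now I go to where the step ends, at the closed ring. The reaction energy in electronic energy between the separate, relaxed molecules of the two sides at ωB97M-V/def2-TZVP//B3LYP-D3(BJ)/def2-SVP in the gas phase for the methoxycarbonyloxy member, -78.5 kcal/mol, is lower than that for the trifluoromethyl member, -76.6 kcal/mol.

One more pair of barriers remains. The barrier in electronic energy above the separated molecules at B3LYP-D3(BJ)/def2-SVP in the gas phase for the trifluoromethyl member, 12.7 kcal/mol, is higher than that for the methoxycarbonyloxy member, 11.2 kcal/mol.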